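`COC(=O)[C@:3]12C[C@](C)(CO)[C@H:8]([CH:7]=[N:4]1)[N:1]=[N:6]2`

I start with what sits on the reacting atoms. C3 carries the ester group, a ring methylene, N4 and N6. C8 is a methine: it holds one hydrogen, N1, C7 and the ring carbon bearing the methyl and hydroxymethyl groups. N1 and N6 share a double bond. C7 and N4 share another. Here is the step as drawn: `COC(=O)[C@:3]12C[C@](C)(CO)[C@H:8]([CH:7]=[N:4]1)[N:1]=[N:6]2>>COC(=O)[C:3]1=[N:4][CH:7]=[CH:8][C@@](C)(CO)C1.[N:1]#[N:6]`.

As drawn, from left to right, this step is a retro-Diels-Alder loss of dinitrogen from the bicyclic adduct of an azine and an alkene.

I read the changes off the drawing. C3-N6 and N1-C8 break. C3-N4 rises to a double bond. C8-C7 rises to a double bond. C7-N4 drops to a single bond. N1-N6 rises to a triple bond, and the two atoms leave as dinitrogen. I commit to that list and move on.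

Here I take up what a forecaster would say from the structures alone. The forecaster reasoned that dinitrogen would be an exceptionally stable fragment to lose. It reasoned that the step should therefore be strongly downhill. A step like that should have an early transition state. The forecaster pictured a single passage over one saddle with no intermediate. The forecaster argued that conjugation with the carbonyl should stabilise the developing imine character at C3. C8 should have no comparable help. So C3-N6 should change before N1-C8 on a single-stage path. The forecaster reasoned that the braced bicycle should help dinitrogen leave, and it guessed a figure for the barrier.

Now I follow the path from the reactant end. Barriers are counted from the minimum at the reactant end of the path; unless something else is named they are given in electronic energy, in the gas phase, at B3LYP-D3(BJ)/def2-SVP. Bond orders are Wiberg bond orders in the IAO basis. The bonds to watch are C3-N6 and N1-C8. At 1% of the stretch of the path in which the bonds change the electronic energy at B3LYP-D3(BJ)/def2-SVP in the gas phase is 1.0 kcal/mol above the minimum at the reactant end of the path, with C3-N6 at 1.60 Å (bond order 0.83), N1-C8 at 1.55 Å (0.89).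

Where does the transition state lie? The transition state comes at 23% of the stretch of the path in which the bonds change.

How high is the saddle? The calculation gives an 8.1 kcal/mol barrier in electronic energy above the minimum at the reactant end of the path at ωB97M-V/def2-TZVP//B3LYP-D3(BJ)/def2-SVP in the gas phase. The climb on the path itself comes out as a 4.6 kcal/mol barrier in electronic energy above the minimum at the reactant end of the path at B3LYP-D3(BJ)/def2-SVP in the gas phase. The blind forecast of 24.0 kcal/mol for the barrier in electronic energy above the minimum at the reactant end of the path at B3LYP-D3(BJ)/def2-SVP in the gas phase came out 19.4 kcal/mol too high.

Next, the position of the saddle. On that point, the blind forecast that the transition state would be early holds: the two breaking bonds have made 35% of their change in bond order at the transition state, on average: by that measure (under 40% early, over 60% late) it is early; where it lies on the way, in per cent of the stretch, is another measure. The blind forecast that C3-N6 would change before N1-C8 along the path has the numbers leaning in its favour: they put C3-N6 ahead, though not by enough on every measure for a firm call. As for the course of the bonds, the forecast that the path would run in one stage holds: along the path the bonds change in one stage.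

I look once more at C3-N6 and N1-C8. At 25% of the stretch of the path in which the bonds change the electronic energy at B3LYP-D3(BJ)/def2-SVP in the gas phase is 4.7 kcal/mol above the minimum at the reactant end of the path, with C3-N6 at 1.87 Å (bond order 0.53), N1-C8 at 1.75 Å (0.63). At 25% of that stretch the path is not yet at its end: the energy there lies 43.1 kcal/mol above the minimum at the product end of the path. The calculation puts the whole step at a -38.4 kcal/mol reaction energy in electronic energy between the minima at the two ends of the path at B3LYP-D3(BJ)/def2-SVP in the gas phase.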